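Groups at the reacting atoms first, straight off the drawing: `Clc1co[c:7]([N:5]=[N+:2]=[N-:1])[n:4]1>>Clc1co[c:7]2[n:5][n:2][n:1][n:4]12`.

As drawn, from left to right, this step is an azide-tetrazole ring closure.

The left side is one neutral molecule, `[N-:1]=[N+:2]=[N:5][c:7]1[n:4]c(Cl)co1`: an oxazole ring that carries a chlorine and an azido group. The azido group stands on C7 through N5, and the ring oxygen is also attached to C7. Its chain runs N5, N2, N1, with a positive formal charge on N2 and a negative one on the terminal N1. The ring nitrogen N4 has a lone neighbouring ring carbon bearing the chlorine.

The right side is again one molecule, `Clc1co[c:7]2[n:5][n:2][n:1][n:4]12`: an oxazole ring fused to a tetrazole ring, two five-membered rings sharing one bond, and the drawing has no formal charges on it. The new bond is N4-N1, joining the end of the azido chain to the ring nitrogen, and it closes the second ring. No bond is drawn as broken. C7-N5, a single bond on the left, gains double-bond character on the right.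

Geometries, harmonic frequencies and energies are all computed at B3LYP-D3(BJ)/def2-SVP in the gas phase; the two reaction energies told here are taken between the reactant and the product, each at its lowest located minimum, as the product side's energy less the reactant side's; throughout this class one molecule becomes another.

In electronic energy the reaction energy is 19.4 kcal/mol, with zero-point energy 20.1 kcal/mol: this step's correction comes to +0.7 kcal/mol.

With the count of molecules unchanged no vibration is won from free motion or lost to it; each vibration holds zero-point energy even at absolute zero, and the correction comes from how stiff the vibrations are on either side.

Over 14,077 computed steps of every class in which one molecule becomes another (up to 26 non-hydrogen atoms), 0.0 kcal/mol is the median correction, and from -0.9 kcal/mol to +1.8 kcal/mol lie four in five; a step of an unknown class can go by its electronic reaction energy alone, give or take 1.8 kcal/mol.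

Set apart as this class, 401 counted steps show a median correction of +1.0 kcal/mol, with +0.9 kcal/mol to +1.7 kcal/mol for four in five; the step told here stands under that range.

On a further step of the class the estimate of the reaction energy with zero-point energy is its electronic reaction energy plus 1.0 kcal/mol, give or take 0.7 kcal/mol (how far that range reaches from its median); the margins told here describe the correction's spread, not the reaction energy's accuracy.

Here the rule by the count of molecules leaves 19.4 kcal/mol as it stands, and the calculation gives 20.1 kcal/mol: a gap of 0.7 kcal/mol, inside that rule's margin of 1.8 kcal/mol.

The class's rule, worked likewise: 19.4 kcal/mol plus 1.0 kcal/mol gives 20.4 kcal/mol, 0.3 kcal/mol from the computed 20.1 kcal/mol, inside the class's margin of 0.7 kcal/mol; on this step the class's rule is the closer of the two; since the class's margin is the longer side of the class's range, a step beyond the end nearer the median can still lie inside that margin.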